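`CCC[C:4]1=[C:5](C(F)(F)F)[N:2](C)[C:6](=[O:3])[C:9]1=O>>CCC[C:4](/[C:5](C(F)(F)F)=[N:2]/C)=[C:9]=O.[C-:6]#[O+:3]`

`CC(=O)N(C)[C:4]1=[C:5](C(F)(F)F)[N:2](C)[C:6](=[O:3])[C:9]1=O>>CC(=O)N(C)[C:4](/[C:5](C(F)(F)F)=[N:2]/C)=[C:9]=O.[C-:6]#[O+:3]`

One class holds both reactions shown: taken from left to right as drawn, either one is a loss of carbon monoxide from a pyrrole-2,3-dione to an imidoylketene.

Same in both: the atoms whose bonds change, N2, C5, C4, C9, C6 and O3, and how they are linked on each side. Left-hand side, one molecule in each case: a five-membered ring running N2, C5, C4, C9, C6 and back to N2, with a carbonyl oxygen on C9 and O3 on C6. Right-hand side, two molecules in each case: carbon monoxide, made of C6 and O3, and an open chain in which C9 ends a ketene and N2 sits in an imine. Gone on the right: N2-C6 and C6-C9, the two ring bonds to C6, so the ring is open. No bond joins a new pair of atoms. N2-C5 rises to a double bond, C9-C4 rises to a double bond, and C4-C5 drops to a single bond. C6-O3 is double on the left and triple on the right.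

The one changed group: propyl in the propyl member, acetyl(methyl)amino in the acetyl(methyl)amino member. It sits on C4 on both sides: on a ring atom on the left, on the chain carbon between C5 and C9 on the right. C4 is itself an atom whose bonds change, and it is next to C9, which is an end of the broken C6-C9. Neither N2 nor C6 is bonded to C4. The atom joined to C4 is a methylene carbon in the propyl member and the group's nitrogen in the acetyl(methyl)amino member.

Structures are not part of the comparison: reactants and products are those of B3LYP-D3(BJ)/def2-SVP, and so are the harmonic frequencies; the level B3LYP-D3(BJ)/def2-SVP and the gas phase are common to the four reaction energies; which member has the lower, that is the more negative, reaction energy is said only for differences above 1.0 kcal/mol; either member's reaction energy is a difference between the separate, relaxed molecules of the two sides: right-hand side less left-hand side; in the free energies the temperature is 298.15 K and each molecule is an ideal gas at 1 atm; two product molecules have more free motion than the one reactant had, and only the free energy counts that gain of entropy.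

The propyl member has a reaction energy of 40.5 kcal/mol in electronic energy, the acetyl(methyl)amino member one of 39.7 kcal/mol; the two differ by 0.8 kcal/mol: too close to call.

The reaction energies in free energy are 24.1 kcal/mol (the propyl member) and 22.6 kcal/mol (the acetyl(methyl)amino member): the acetyl(methyl)amino member is lower in reaction energy by 1.5 kcal/mol.

On paper, the acetyl(methyl)amino member's reaction forwards and the propyl member's backwards add up to an exchange, whose energy is the acetyl(methyl)amino member's reaction energy less the propyl member's.

From electronic energy to free energy, -16.4 kcal/mol is the shift of the propyl member's reaction energy and -17.1 kcal/mol that of the acetyl(methyl)amino member's; the difference was -0.8 kcal/mol and becomes -1.5 kcal/mol: a change of 0.7 kcal/mol.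

Within the class (252 counted pairs from 158 reactions), 0.4 kcal/mol is the median size of a difference's change, 16.5 kcal/mol that of a reaction energy's shift; in eight pairs out of ten the change is 0.9 kcal/mol or less; 196 pairs can be ranked in electronic energy, and in free energy the ranking is unchanged in 190, reversed in none and lost, as too close, in 6; this pair is one of the pairs counted for the class.

For a pair of the class that was not counted, the difference in free energy can be put equal to the one in electronic energy, a rule that is off by 0.9 kcal/mol or less eight times out of ten; the ranking is kept in 190 of 196 ranked pairs; a difference changes by 0.4 kcal/mol in the median, a reaction energy on its own shifts by 16.5 kcal/mol: at least twice as much; the counts compare one setting with the other and give no verdict on the harmonic treatment.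

Carried over unchanged, this pair's difference would be off by 0.7 kcal/mol, within the 0.9 kcal/mol allowed; in electronic energy no lower member can be named, while in free energy the acetyl(methyl)amino member lies lower.

How often such an estimate holds was counted on some computed cases of the class; for further cases it may hold less often.

B3LYP-D3(BJ)/def2-SVP puts the electronic reaction energies too high: on the same geometries ωB97M-V/def2-TZVP gives +30.3 kcal/mol for the propyl member and +30.1 kcal/mol for the acetyl(methyl)amino member.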